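Student: How close can somebody come to this rearrangement's barrier and transition-state geometry from the drawn structures alone?

A good case to test that on. Begin with what the forecaster could see, and what not. It had the reactant `Oc1ccc([C@H:6]([CH2:8][CH:5]=[CH2:2])[CH:3]=[CH2:4])cc1` and the product `Oc1ccc(/[CH:6]=[CH:3]/[CH2:4][CH2:2][CH:5]=[CH2:8])cc1`, the list of bonds that change, and the questions asked of it. It had no energy, no distance and no bond order from any calculation.

What the drawings say is plain enough. In the reactant C6 carries the hydroxyphenyl ring, the vinyl group made of C3 and C4, and the allyl chain that starts at C8. The bond C8-C6 breaks. The bond C2-C4 forms. In the drawn product the double bonds have each moved along by one position, and C6 and C3 now share a double bond that stands next to the ring. The six carbons C6, C3, C4, C2, C5 and C8 make up the ring of six atoms at the transition state, and its shape is a chair.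

From here on came the forecaster's own reasoning. The forecaster reasoned that the aryl group on C6 would stabilise partial radical or allylic character at that terminus of the breaking bond. It expected this to loosen the transition state on that side and to bring the barrier below that of an unsubstituted diene, and it expected the entropy loss of a tight cyclic geometry to offset part of that gain. For the geometry, the forecaster argued that the aryl group should favour dissociative character, so that the breaking bond would be stretched somewhat more than the forming one is shortened. It guessed two partial bonds of similar length, with the breaking one the longer of the pair. The forecaster concluded that six electrons spread evenly around the ring should put the transition state midway between the two sides, even though it expected the reaction to run downhill.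

Now to the optimised saddle point, starting with geometry. Along the reaction coordinate, the path has a single stage. The new bond appears with a C2-C4 distance of 2.20 Å at the transition state. On this distance, the forecast of 2.10 Å for C2-C4 is 0.10 Å shorter than the calculated value and counts as a hit. The bond that opens has a C8-C6 distance of 2.12 Å, coming from a C8-C6 distance of 1.55 Å at the reactant end of the path. The blind forecast of 2.20 Å for C8-C6 at the transition state is 0.08 Å longer than the calculated value and counts as a hit. Set side by side, C2-C4 at the transition state, 2.20 Å, is longer than C8-C6, 2.12 Å. The guess that the breaking bond would be the longer of the pair does not hold.

Distances are one way of looking at the two bonds, and bond orders are another. A word on definitions: the bond orders are of Wiberg's kind, in the IAO basis and the charges are IAO charges, at B3LYP-D3(BJ)/def2-SVP. By that count C2-C4 stands at 39% of its change in bond order at the transition state, and C8-C6 stands at 54% of its change in bond order. The calculation adds that on average the two forming and breaking bonds stand at 47% of their change in bond order. As to where the saddle point lies between the two sides, the blind forecast that the transition state would be central holds: this is a central transition state.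

That leaves the energies, and they need a convention: barriers are counted from the reactant at its lowest located minimum; unless something else is named they are given in free energy (harmonic, 1 M), in the gas phase, at ωB97M-V/def2-TZVP//B3LYP-D3(BJ)/def2-SVP. Across the two sides the calculation finds a reaction energy in free energy (harmonic, 1 M) between the separate, relaxed molecules of the two sides at ωB97M-V/def2-TZVP//B3LYP-D3(BJ)/def2-SVP in the gas phase that comes to -3.4 kcal/mol. The choice of functional also shows in the climb, where one level has a 29.1 kcal/mol barrier in free energy (harmonic, 1 M) above the reactant at its lowest located minimum at B3LYP-D3(BJ)/def2-TZVP//B3LYP-D3(BJ)/def2-SVP in the gas phase. Next to it stands a 36.6 kcal/mol barrier in free energy (harmonic, 1 M) above the reactant at its lowest located minimum at ωB97M-V/def2-TZVP//B3LYP-D3(BJ)/def2-SVP in the gas phase. For the height of the climb, the blind forecast of 31.0 kcal/mol for the barrier in free energy (harmonic, 1 M) above the reactant at its lowest located minimum at ωB97M-V/def2-TZVP//B3LYP-D3(BJ)/def2-SVP in the gas phase lies 5.6 kcal/mol under the calculated value.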